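The reactant `O=Cc1n[cH:5][cH:8]o1` is a five-membered ring holding one oxygen and one nitrogen, with a formyl group on the carbon between them. C8 is bonded to the ring oxygen and carries H8. Its neighbour C5 is bonded to the ring nitrogen and carries a hydrogen of its own. The formyl group sits across the ring, on neither reacting atom.

Which bonds must change? In the product `O=CC1=N[CH2:5][C-:8]=[O+]1` the former H8 stands on C5, which now bears two hydrogens, and C8 is drawn with a negative charge beside a positively charged oxygen. C8-H8 breaks and C5-H8 forms. The atoms C5, C8 and H8 make up a ring of three atoms at the transition state.

What would one expect from the structures alone? The forecaster reasoned that the step should cost a great deal of energy, since the ring would give up its cyclic conjugation. It thought that the bare carbon at C8 would find support from only one neighbouring lone pair, that of the oxygen. The forecaster assumed that the reverse shift would need little energy, so the barrier should be the reaction energy plus a small addition. The forecaster concluded that so costly a step should have a late transition state. It pictured the rupture of C8-H8 as running ahead of the making of C5-H8. The forecaster expected a single bridged passage with no second phase.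

On what footing do the numbers stand? For the energies, the level is B3LYP-D3(BJ)/def2-SVP in the gas phase and the energies are given in electronic energy, unless something else is named; a barrier is counted from the minimum at the reactant end of the path. For the bonds, by bond order is meant the Wiberg bond order in the IAO basis, by charge the IAO charge.

Where is H8 on the way up? The thing to look at is how it divides itself between its old carbon and its new one: 25% into the stretch of the path in which the bonds change, the electronic energy at B3LYP-D3(BJ)/def2-SVP in the gas phase stands at 65.5 kcal/mol above the minimum at the reactant end of the path; C5-H8 is 1.51 Å long (bond order 0.19), C8-H8 is 1.20 Å long (0.72).

Where does the top of the path lie? The calculation finds that the transition state lies at 50% of the stretch of the path in which the bonds change. On its position, the blind forecast that the transition state would be late does not hold: judged by how far the bond changes have come, the transition state is central.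

How high is that top? The calculation gives a 74.9 kcal/mol barrier in electronic energy above the minimum at the reactant end of the path at B3LYP-D3(BJ)/def2-SVP in the gas phase. A second level on the same geometry gives a 69.4 kcal/mol barrier in electronic energy above the minimum at the reactant end of the path at ωB97M-V/def2-TZVP//B3LYP-D3(BJ)/def2-SVP in the gas phase. On the height, the blind forecast of 80.0 kcal/mol for the barrier in electronic energy above the minimum at the reactant end of the path at B3LYP-D3(BJ)/def2-SVP in the gas phase came out 5.1 kcal/mol too high.

What does H8 look like beyond the top? The same two distances are worth reading again: 73% into the stretch of the path in which the bonds change, the electronic energy at B3LYP-D3(BJ)/def2-SVP in the gas phase stands at 71.0 kcal/mol above the minimum at the reactant end of the path; C5-H8 is 1.16 Å long (bond order 0.73), C8-H8 is 1.64 Å long (0.16).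

Do the two bonds to H8 change in sequence? The calculation finds that C8-H8 and C5-H8 are about equally far along at the transition state. Along the path, C8-H8 reaches half of its change at 43% of the stretch of the path in which the bonds change, and C5-H8 reaches half of its change at 46% of that stretch. On the sequence, the blind forecast that C8-H8 would change before C5-H8 along the path stays open: the calculation does not settle it.

Does the passage have any further phase? On the shape of the path, the forecast that the path would run in one stage holds: the path has a single stage.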